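In `C[C-:3](O)/[NH+:5]=[CH:9]/N.[CH4:4]>>C[CH:3](O)[NH:5][CH:9](N)[CH3:4]`, C3-H4 and C9-C4 are the bonds to be made, and C4-H4 is the bond to be broken. The steps classed with this one are steps that start from two molecules, taken from a public data set and computed anew; they share one pattern of bonds with it: a carbon-carbon bond forms, a carbon-hydrogen bond forms, a carbon-hydrogen bond breaks and a carbon-nitrogen double bond becomes a single bond. Membership goes by the changing bonds and by which of them share an atom, not by what else the molecules bear; the largest member has 9 non-hydrogen atoms. One reactant is an open chain. In it, C3 bears a methyl group, a hydroxyl group and N5, and carries a formal negative charge. N5 bears one hydrogen and a formal positive charge, and it is double-bonded to C9. C9 bears one hydrogen and an amino group. The other reactant is methane, with C4 as its carbon and H4 as one of its four hydrogens. H4 passes from C4 to C3, and the methyl group left on C4 becomes attached to C9, while C9-N5 drops to a single bond. At the saddle point, the reacting atoms C3, N5, C9, C4 and H4 form a ring of five atoms. In the product, an open chain with no formal charges, C3 carries the former H4 as its fourth substituent, N5 is an amine nitrogen joining C3 and C9, and C9 carries the new methyl group. Both barriers are electronic energies in the gas phase, counted from the separated molecules, on geometries from B3LYP-D3(BJ)/def2-SVP. This step's barrier reads 30.2 kcal/mol at B3LYP/def2-SVP and 25.8 kcal/mol at B3LYP-D3(BJ)/def2-SVP, a move by -4.4 kcal/mol. In its class, 54 steps computed alike, the same change comes to -5.5 kcal/mol in the median and to between -7.0 kcal/mol and -4.3 kcal/mol in eight of ten: this step lies inside that span. The barrier at B3LYP-D3(BJ)/def2-SVP of a next step computed alike is estimated by its barrier at B3LYP/def2-SVP with the class's median added, give or take 1.5 kcal/mol: eight of ten or more of the counted steps lay inside. With nothing added this step's barriers at B3LYP/def2-SVP and at B3LYP-D3(BJ)/def2-SVP lie 4.4 kcal/mol apart; the sum with the median, 24.7 kcal/mol, is 1.1 kcal/mol off, within the allowance. This step belongs to the 54 steps counted.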